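`CN(C)C(=O)[c:9]1[n:8][n:2][cH:11][n:1][n:5]1.[CH:6]#[CH:7]`

The bonds to be made are C9-C6 and C11-C7, in the reaction `CN(C)C(=O)[c:9]1[n:8][n:2][cH:11][n:1][n:5]1.[CH:6]#[CH:7]>>CN(C)C(=O)[C@@:9]12[N:8]=[N:2][C@@H:11]([N:1]=[N:5]1)[CH:7]=[CH:6]2`. As drawn, from left to right, this step is a Diels-Alder reaction of an azine with an alkyne. Two molecules stand on the left. One is a six-membered ring of four nitrogens and two carbons, in the ring sequence C9, N8, N2, C11, N1, N5, with a pair of nitrogens between the two carbons on either side. C9 carries a dimethylamide group through its carbonyl carbon, and C11 carries a hydrogen. The other molecule is the alkyne, in which C6 and C7 are joined by a triple bond and each bears one hydrogen. One molecule stands on the right, a bicycle with C9 and C11 as its bridgeheads. Three bridges of two atoms each link them: N8-N2, N5-N1 and C6-C7. Each pair of bridges closes a six-membered ring with the bridgeheads, which makes three such rings. No bond is gone from the drawing outright: every pair of atoms bonded on the left is still bonded on the right. C6-C7 drops to a double bond. N8-N2 and N5-N1 each rise to a double bond. C9-N8, C9-N5, N2-C11 and N1-C11 each drop to a single bond. In the product C9 is bonded to the carbonyl carbon, N8, N5 and C6, and C11 to its hydrogen, N2, N1 and C7. The comparison is of electronic energies in the gas phase; one set of geometries, optimised at B3LYP-D3(BJ)/def2-SVP, serves both levels; a reaction energy is the difference between the separate, relaxed molecules of the two sides. At M06-2X/def2-TZVP this step's reaction energy is -43.5 kcal/mol; at ωB97M-V/def2-TZVP it is -45.1 kcal/mol; that is a shift of -1.6 kcal/mol. In this class, with 182 steps counted, shifts run from -4.0 kcal/mol to -2.2 kcal/mol in eight cases of ten, with a median of -3.1 kcal/mol; this step, one of those counted, lies over that span. On a further step of the class, take 3.1 kcal/mol off the value at M06-2X/def2-TZVP, and the result estimates that step's reaction energy at ωB97M-V/def2-TZVP, with a margin of 0.9 kcal/mol, as far as that span reaches from the median; that margin is on the change of level alone. Applied to this step, the rule turns -43.5 kcal/mol into -46.6 kcal/mol (less 3.1 kcal/mol); at ωB97M-V/def2-TZVP the calculation gives -45.1 kcal/mol; the two values lie 1.5 kcal/mol apart, outside the margin; without the median shift the two values lie 1.6 kcal/mol apart.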